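`[CH:8]#[N+:7][NH-:1].CNC(=O)[CH:6]=[CH2:3]`

Five atoms make up the ring in which the bonds change, C8, N7, N1, C3 and C6, and the step as drawn is `[CH:8]#[N+:7][NH-:1].CNC(=O)[CH:6]=[CH2:3]>>CNC(=O)[C@H:6]1[CH:8]=[N:7][NH:1][CH2:3]1`. The step drawn here, read from left to right, is a 1,3-dipolar cycloaddition of a nitrile imine to an alkene. Two molecules stand on the left. The nitrile imine `[CH:8]#[N+:7][NH-:1]` is a chain of three heavy atoms: C8 bears one hydrogen and a triple bond to N7, N7 carries the formal positive charge, and the terminal N1 bears one hydrogen and the formal negative charge. The alkene `[CH2:3]=[CH:6]C(=O)NC` has C3 as its methylene end, and C6 bears a methylamide group through the carbonyl carbon. One molecule stands on the right, the five-membered ring `CNC(=O)[C@H:6]1[CH:8]=[N:7][NH:1][CH2:3]1`, which carries no formal charges. Two bonds are new there, C8-C6 and N1-C3, and no bond is gone outright. C6-C3 drops to a single bond, and C8-N7, triple on the left, is a double bond in the ring. C6, with its methylamide group, is a stereocentre in the product, drawn as one enantiomer. Both reaction energies are differences between the separate, relaxed molecules of the two sides, product side less reactant side; the class is one in which two molecules become one; a single level serves throughout, B3LYP-D3(BJ)/def2-SVP in the gas phase, for geometries and harmonic frequencies too. This step's reaction energy is -63.3 kcal/mol in electronic energy and -56.7 kcal/mol with zero-point energy: a correction of +6.6 kcal/mol. Zero-point energy is what vibrations hold even at absolute zero; two molecules end as one, so free motion has turned into further vibrations, and the product side holds more zero-point energy. Leaving the class aside and counting all 22,029 computed steps in which two molecules become one, none larger than 28 non-hydrogen atoms, the corrections have their median at +4.5 kcal/mol; +3.4 kcal/mol to +5.6 kcal/mol holds four in five; where no class is known, add 4.5 kcal/mol to the electronic reaction energy and keep a margin of 1.1 kcal/mol. That count is mostly of cycloadditions, though, and a whole class of any kind can lie outside its margin. Set apart as this class, 324 counted steps show a median correction of +5.7 kcal/mol, with +4.5 kcal/mol to +6.3 kcal/mol for four in five; this step's own correction lies over that range. The reaction energy with zero-point energy of a further step of this class is estimated by its electronic reaction energy plus 5.7 kcal/mol, the margin being 1.2 kcal/mol (how far that range reaches from its median); neither margin says how accurate a reaction energy is at this level: each measures the spread of the correction. Here the rule by the count of molecules yields -58.8 kcal/mol and the calculation -56.7 kcal/mol: a gap of 2.1 kcal/mol, outside that rule's margin of 1.1 kcal/mol. By the class's rule the estimate is -63.3 kcal/mol plus 5.7 kcal/mol, or -57.6 kcal/mol: a gap of 0.9 kcal/mol to the computed -56.7 kcal/mol, inside that rule's margin of 1.2 kcal/mol; here the class's rule comes nearer; since the class's margin is the longer side of the class's range, a step beyond the end nearer the median can still lie inside that margin.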